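The forecaster thought at once of a dipole closing onto a double bond in a single transition state. Let us put the two molecules on the board and follow that thought before we look at anything computed. On the left we draw `CC(=O)C#[N+][O-]`, on the right `C/C=C/C#N`, and underneath the ring compound `CC(=O)C1=NO[C@@H](C)[C@@H]1C#N`. With labels the whole change reads `CC(=O)[C:7]#[N+:6][O-:3].C/[CH:4]=[CH:9]/C#N>>CC(=O)[C:7]1=[N:6][O:3][C@@H:4](C)[C@@H:9]1C#N`. To fix names, partner A is `CC(=O)[C:7]#[N+:6][O-:3]`, which bears O3, N6 and C7, and partner B is `C/[CH:4]=[CH:9]/C#N`, which bears C4 and C9.

What can we read off the drawing? C7 carries the acetyl group and is joined to N6, and N6 is joined to O3, which bears the formal negative charge. C9 carries the cyano group and C4 carries the methyl group. C7-C9 forms and O3-C4 forms. The product ring has five members: O3, N6, C7, C9 and C4.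

Now the forecast. The forecaster reasoned that the acetyl group would pull density out of one partner and that the cyano group would pull density out of the other. It reasoned that neither pairing of frontier orbitals would then be strongly favourable, so the barrier should lie above that of an addition to a simple alkene. The forecaster also expected a further cost from an alkene with a group on each carbon, with the methyl group on C4 standing where O3 would have to approach. For the barrier it therefore expected a value on the upper side for this class.

On geometry, the forecaster assumed that the carbon-carbon bond would run ahead of the carbon-oxygen bond. It thought that the cyano group would stabilise charge building up on C9 and that the methyl group would push O3 further out. O3-C4 should then be noticeably the longer of the two contacts at the saddle point. The forecaster judged that both contacts would still be well beyond product bond lengths while both partners would already be bent toward each other. Its guess for the position of the transition state was therefore central.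

So much for what the structures alone suggested to it. We turn to the optimised saddle point, where the reacting atoms form a ring of five atoms, and we take the carbon-carbon contact as our starting question. The calculation finds C7-C9 measuring 2.23 Å at the transition state, against C7-C9 measuring 1.53 Å at the product end of the path. On this distance, the blind forecast of 2.18 Å for C7-C9 at the transition state was 0.05 Å too short, which counts as a hit.

Next we ask about the contact at oxygen. The saddle point has O3-C4 measuring 2.20 Å, and the path ends with O3-C4 measuring 1.46 Å at the product end of the path. The blind forecast of 2.40 Å for O3-C4 at the transition state was 0.20 Å too long.

How does the path look between its two ends? In the calculation, along the path the bonds change in one stage.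

Now we need energies, and a convention for them: the level is B3LYP-D3(BJ)/def2-TZVP//B3LYP-D3(BJ)/def2-SVP in the gas phase and the energies are given in electronic energy, unless something else is named; a barrier is counted from the separated molecules. We begin with the cost of bending each partner into shape. Here the electronic distortion energy of partner A at B3LYP-D3(BJ)/def2-SVP in the gas phase, 19.5 kcal/mol, is larger than that of partner B, 6.2 kcal/mol. Against that cost stands an electronic interaction energy of -17.4 kcal/mol between the two distorted partners at the transition state at B3LYP-D3(BJ)/def2-SVP in the gas phase. The bookkeeping closes, in that the 19.5 kcal/mol of electronic energy to distort partner A, the 6.2 kcal/mol of electronic energy to distort partner B and the electronic interaction energy of -17.4 kcal/mol between them add up to the barrier of 8.3 kcal/mol in electronic energy above the separated molecules at B3LYP-D3(BJ)/def2-SVP in the gas phase. The orbitals can be asked as well: the gap from the HOMO of partner B to the LUMO of partner A at B3LYP-D3(BJ)/def2-SVP, 5.3 eV, is smaller than the gap from the HOMO of partner A to the LUMO of partner B at B3LYP-D3(BJ)/def2-SVP, 6.2 eV. With the bigger basis set on the same geometry we arrive at an 11.3 kcal/mol barrier in electronic energy above the separated molecules at B3LYP-D3(BJ)/def2-TZVP//B3LYP-D3(BJ)/def2-SVP in the gas phase. As for that number, the blind forecast of 14.5 kcal/mol for the barrier in electronic energy above the separated molecules at B3LYP-D3(BJ)/def2-TZVP//B3LYP-D3(BJ)/def2-SVP in the gas phase was 3.2 kcal/mol too high. The other end of the profile is a -37.1 kcal/mol reaction energy in electronic energy between the separate, relaxed molecules of the two sides at B3LYP-D3(BJ)/def2-TZVP//B3LYP-D3(BJ)/def2-SVP in the gas phase.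

What remains is how far the bonds have come at the saddle point. A word on definitions is due here: by bond order is meant the Wiberg bond order in the IAO basis, by charge the IAO charge, at B3LYP-D3(BJ)/def2-SVP. For the two new bonds, the bond order of C7-C9 at the transition state, 0.30, and that of O3-C4, 0.26, are about the same. In terms of progress, C7-C9 has covered 31% of the way to its product bond order at the transition state, and O3-C4 has covered 29% of the way to its product bond order. Over the pair, the two forming bonds have made 30% of their change in bond order on average. Among the bonds already present, the computed structure shows a bond order of 2.05 for C7-N6, a bond order of 1.51 for C9-C4 and a bond order of 1.44 for N6-O3. Regarding where the saddle point lies along the way, the blind forecast that the transition state would be central does not hold: the transition state is early. For steps of this kind the more reliable ωB97M-V/def2-TZVP puts the reaction energy about 12 kcal/mol lower than B3LYP-D3(BJ)/def2-TZVP does, which would make it about -49 kcal/mol for this step. ωB97M-V/def2-TZVP also gives this step a barrier of 12.5 kcal/mol, though it may overshoot there.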